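Look at the two reactants, `C[C:2](O)=[O:10]` and `C[C:7](C)=[C:4]([OH:1])[CH3:9]`, and at the product `C[C:2](O)([OH:10])[C:4](=[O:1])[C:7](C)(C)[CH3:9]`, the way somebody without a computer would. What did the forecaster think on seeing them? The forecaster thought at once of the methyl group, which would have to shift between neighbouring carbons with no cation present to drive it. The forecaster reasoned that such a shift in a neutral molecule should cost a great deal of energy. It reasoned that the oxygen next to the migration origin might help somewhat, and that the two methyl groups on the receiving carbon might help as well. Even so, the barrier was expected to be very large compared with ordinary additions to an enol or ordinary proton transfers.

What about the look of the transition state? The forecaster judged the proton transfer between the two oxygens to be the easiest of the changes, and it pictured the proton shared between them, with its old bond stretched but not yet broken. The methyl shift was expected to be the hardest change, so the forecaster pictured the methyl carbon bridging its old and new partners with the new bond still long. The forecaster thought that the product would gain little energy over the reactants, and with the hard migration in charge the transition state should be late.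

Before the numbers, read the changes off the drawings yourself. C2-C4 forms between the two molecules. O10-H1 forms, while O1-H1 breaks. C7-C9 forms, and C9-C4 breaks.

The RGD1 data set reports no path followed from this saddle point at a DFT level; it assigned the saddle point to this reaction with a trained classifier. The saddle point and the energies are the set's: electronic energies at B3LYP-D3/TZVP in the gas phase, each side as the set optimised it, each molecule on its own. Ours, at B3LYP-D3(BJ)/def2-SVP on the set's geometries, are the bond orders (Wiberg, IAO basis) and the IAO charges.

Where is the methyl carbon at the saddle point? The optimised structure has a C7-C9 distance of 2.31 Å at the transition state, and the forecast of 1.95 Å for C7-C9 was 0.36 Å too short. Its old bond shows a C9-C4 distance of 1.63 Å. In bond-order terms, C7-C9 has made 18% of its change in bond order, and C9-C4 has made 23% of its change in bond order.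

And where is the proton? You find an O1-H1 distance of 1.92 Å; the forecast of 1.25 Å for O1-H1 was 0.67 Å too short. On the receiving oxygen there is an O10-H1 distance of 0.98 Å. As shares of the change, O1-H1 has made 93% of its change in bond order, and O10-H1 has made 93% of its change in bond order.

That leaves the bond between the two molecules. For it, C2-C4 has made 89% of its change in bond order, and at the transition state, C2-C4, O10-H1 and O1-H1 are about equally far along. Set it beside the methyl shift: C2-C4 at the transition state, 1.63 Å, is shorter than C7-C9, 2.31 Å. How far has the whole set of bonds come? On average the several forming and breaking bonds stand at 63% of their change in bond order at the transition state. On the position of the saddle point, the blind forecast that the transition state would be late holds: the saddle point is late.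

Now the energies. The product side gives a reaction energy that comes to -8.9 kcal/mol. For the way back you have a 65.3 kcal/mol reverse barrier above the product. How high is the forward climb? The calculation finds a barrier of 56.3 kcal/mol above the separate reactants, and the blind forecast of 52.0 kcal/mol for the barrier was 4.3 kcal/mol too low.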